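Look first at the groups around the reacting atoms in `C[Si](C)(C)C/[C:6]([CH-:2][N+:7]#[C:3]C)=[N:5]\C>>C[Si](C)(C)C[c:6]1[cH:2][n:7][c:3](C)[n:5]1C`. The step drawn here, read from left to right, is a ring closure of a C-imidoyl nitrile ylide to an imidazole.

Start at C6. This carbon carries a trimethylsilylmethyl group, a methylene unit joined to a silicon atom with three methyl groups, and it stands in a double bond to N5. N5 carries a methyl group. C6 is also bonded to C2, a carbon with one hydrogen and a formal negative charge. Next along the chain comes N7, with a formal positive charge, and N7 is joined by a triple bond to C3. What does C3 carry? A methyl group. You are looking at an open chain of five atoms, N5, C6, C2, N7 and C3, with a methyl group on each end atom.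

Which bonds change? One new bond forms, C3-N5, and it joins the two ends of that chain. No bond breaks. C6-N5 drops to a single bond, C2-C6 rises to a double bond, and C3-N7 drops to a double bond. And the formal charges? The product has none. It is a five-membered ring closed by C3-N5, in which N5 and C3 each keep their methyl group, C6 keeps the trimethylsilylmethyl group, and C2 keeps its hydrogen.

Electronic energies in the gas phase, barriers from the reactant at its lowest located minimum; both levels on geometries from B3LYP-D3(BJ)/def2-SVP. This step's barrier reads 4.0 kcal/mol at M06-2X/def2-TZVP and 2.3 kcal/mol at ωB97M-V/def2-TZVP, a move by -1.7 kcal/mol. In its class, 42 steps computed alike, the same change comes to -1.4 kcal/mol in the median and to between -1.8 kcal/mol and +0.9 kcal/mol in eight of ten: this step lies inside that span. What to allow for on a next step of this class computed alike: 2.3 kcal/mol around the barrier at M06-2X/def2-TZVP with the class's median added, as in eight of ten or more of these steps. For this step too the sum came within the allowance: 2.6 kcal/mol, 0.3 kcal/mol from its barrier at ωB97M-V/def2-TZVP; without the median added the miss is 1.7 kcal/mol; this step is itself among the 42 steps counted.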